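On the left of `C[C:1](=O)[C@@:2]1(C)[CH:7]=[CH:3][C:5](c2ccccc2F)=[CH:8]1>>C[C:1](=O)[C@H:8]1[C:2](C)=[CH:7][CH:3]=[C:5]1c1ccccc1F`, the ring carbon C2 carries an acetyl group, bonded through its carbonyl carbon C1, and a methyl group; its ring neighbours are C8 and C7, each bearing one hydrogen. C5, bonded to C8, carries an ortho-fluorophenyl group, and C3, between C5 and C7, bears one hydrogen. The step drawn here, read from left to right, is a [1,5]-sigmatropic shift of an acyl group around a cyclopentadiene ring.

The reactant, `C[C:1](=O)[C@@:2]1(C)[CH:7]=[CH:3][C:5](c2ccccc2F)=[CH:8]1`, is a five-membered carbocycle with C3-C7 and C5-C8 as its two double bonds as drawn, and C2 is its one saturated ring atom and a stereocentre. The acetyl group changes its point of attachment: the bond C1-C2 breaks and a new bond C1-C8 forms. The carbonyl oxygen and the methyl group of the acetyl unit stay bonded to C1, and the methyl group on C2 stays on C2. Within the ring, C5-C8 drops to a single bond, C3-C7 drops to a single bond, C2-C7 rises to a double bond, and C5-C3 rises to a double bond. The ring itself stays closed, with the same five carbons in it. The aryl group stays on C5, and its fluorine takes part in none of the bonds that change. In the product, `C[C:1](=O)[C@H:8]1[C:2](C)=[CH:7][CH:3]=[C:5]1c1ccccc1F`, C8 is the saturated ring carbon and the stereocentre as drawn, bearing the acetyl group and its hydrogen, while C2 has the methyl group as its one substituent.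

The geometries come from B3LYP-D3(BJ)/def2-SVP; the barriers, electronic energies in the gas phase, count from the reactant at its lowest located minimum. At B3LYP-D3(BJ)/def2-SVP this step's barrier is 17.5 kcal/mol, at ωB97M-V/def2-TZVP 20.6 kcal/mol: a move by +3.1 kcal/mol. For that change the class's median is +2.2 kcal/mol over 136 steps computed alike; eight of ten lie between 0.0 kcal/mol and +3.3 kcal/mol; this step lies inside that span. A next step of this class computed alike: its barrier at B3LYP-D3(BJ)/def2-SVP plus the class's median, give or take 2.2 kcal/mol, is what to expect at ωB97M-V/def2-TZVP: it held in eight of ten or more of these steps. This step's own sum, 19.7 kcal/mol, misses its barrier at ωB97M-V/def2-TZVP by 0.9 kcal/mol: within the allowance; taken as it is, the barrier at B3LYP-D3(BJ)/def2-SVP misses that at ωB97M-V/def2-TZVP by 3.1 kcal/mol; this step is itself among the 136 steps counted.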